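I start from the drawing: `c1cncc(-[c:5]2[cH:12][cH:11]c[c:4]([O:3][CH2:6][CH:7]=[CH2:10])[cH:9]2)c1>>C1=[CH:11][CH:12]=[C:5](c2cccnc2)[C@@H:9]([CH2:10][CH:7]=[CH2:6])[C:4]1=[O:3]`. C4 carries O3, and O3 carries the allyl chain through C6. C7 is the middle carbon of that chain, and C10 is its far end. C9 is the ring carbon next to C4. The other neighbour of C9 is C5, and C5 carries the pyridine ring.

Now I commit to the bonds. C9-C10 is the new bond. O3-C6 breaks. C4-O3 rises to a double bond. C6-C7 rises to a double bond, and C7-C10 drops to a single bond. Six of the labelled atoms form the ring at the transition state, and its shape is a chair.

The step drawn here, read from left to right, is a Claisen-type [3,3]-sigmatropic rearrangement of an allyl vinyl or allyl aryl ether, sulfide or amine.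

What would the structures lead me to expect? The forecaster reasoned that the step would use up the benzene ring. It reasoned that the new carbonyl group and the new carbon-carbon bond would repay that loss only in part. So the product should lie above the ether. The forecaster judged that the pyridine ring on C5 would raise the transition state. It expected a barrier above that of the unsubstituted parent.

Before I quote any energy, I fix the convention. Unless something else is named, an energy here is an electronic energy at ωB97M-V/def2-TZVP on geometries from B3LYP-D3(BJ)/def2-SVP in the gas phase, and a barrier is counted from the reactant at its lowest located minimum.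

I begin with the bare electronic energy. The calculation gives a barrier of 39.4 kcal/mol in electronic energy above the reactant at its lowest located minimum at ωB97M-V/def2-TZVP//B3LYP-D3(BJ)/def2-SVP in the gas phase. The blind forecast of 34.0 kcal/mol for the barrier in electronic energy above the reactant at its lowest located minimum at ωB97M-V/def2-TZVP//B3LYP-D3(BJ)/def2-SVP in the gas phase lies 5.4 kcal/mol under the calculated value.

Now I add the zero-point term. I write down a barrier of 38.0 kcal/mol in electronic energy with zero-point energy above the reactant at its lowest located minimum at ωB97M-V/def2-TZVP//B3LYP-D3(BJ)/def2-SVP in the gas phase. Going from electronic energy to electronic energy with zero-point energy at B3LYP-D3(BJ)/def2-SVP in the gas phase lowers the barrier, counted from the reactant at its lowest located minimum, by 1.4 kcal/mol.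

Thermal terms are next. The enthalpy of activation is the heat content of the transition state minus that of the reactant, with zero-point and thermal energy included. Here I note a barrier of 37.7 kcal/mol in enthalpy above the reactant at its lowest located minimum at ωB97M-V/def2-TZVP//B3LYP-D3(BJ)/def2-SVP in the gas phase. Going from electronic energy to enthalpy at B3LYP-D3(BJ)/def2-SVP in the gas phase lowers the barrier, counted from the reactant at its lowest located minimum, by 1.7 kcal/mol.

Then I go on to free energy. My figure is a barrier of 39.1 kcal/mol in free energy (harmonic, 1 atm) above the reactant at its lowest located minimum at ωB97M-V/def2-TZVP//B3LYP-D3(BJ)/def2-SVP in the gas phase. Going from electronic energy to free energy (harmonic, 1 atm) at B3LYP-D3(BJ)/def2-SVP in the gas phase moves the barrier, counted from the reactant at its lowest located minimum, by 0.3 kcal/mol, which counts as about the same.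

What about the low modes? I take a barrier of 38.7 kcal/mol in free energy (low modes after Grimme, 1 atm) above the reactant at its lowest located minimum at ωB97M-V/def2-TZVP//B3LYP-D3(BJ)/def2-SVP in the gas phase. One setting remains, the standard state. I record a barrier of 39.1 kcal/mol in free energy (harmonic, 1 M) above the reactant at its lowest located minimum at ωB97M-V/def2-TZVP//B3LYP-D3(BJ)/def2-SVP in the gas phase. With both treatments changed, I have a barrier of 38.7 kcal/mol in free energy (low modes after Grimme, 1 M) above the reactant at its lowest located minimum at ωB97M-V/def2-TZVP//B3LYP-D3(BJ)/def2-SVP in the gas phase.

Where else can the count begin? The minimum at the reactant end of the path is a starting point of its own. From there I have a barrier of 38.8 kcal/mol in electronic energy above the minimum at the reactant end of the path at ωB97M-V/def2-TZVP//B3LYP-D3(BJ)/def2-SVP in the gas phase.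

Now I turn to where the step leads. The computed value is a reaction energy of 8.2 kcal/mol in electronic energy between the separate, relaxed molecules of the two sides at ωB97M-V/def2-TZVP//B3LYP-D3(BJ)/def2-SVP in the gas phase. The blind forecast of 7.0 kcal/mol for the reaction energy in electronic energy between the separate, relaxed molecules of the two sides at ωB97M-V/def2-TZVP//B3LYP-D3(BJ)/def2-SVP in the gas phase lies 1.2 kcal/mol under the calculated value and counts as a hit. Next comes a reaction energy of 9.8 kcal/mol in electronic energy between the minima at the two ends of the path at ωB97M-V/def2-TZVP//B3LYP-D3(BJ)/def2-SVP in the gas phase. I close with a reaction energy of 10.5 kcal/mol in electronic energy between the minima at the two ends of the path at B3LYP-D3(BJ)/def2-SVP in the gas phase.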